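Look at the board with me: `O=c1o[cH:1][cH:3][cH:8][cH:9]1.COC(=O)[C:5](F)=[CH2:7]>>COC(=O)[C@@:5]1(F)[C@@H:1]2OC(=O)[C@@H:9]([CH:8]=[CH:3]2)[CH2:7]1`. Which groups sit at the reacting atoms? In the ring on the left, C1 carries the ring oxygen and C9 stands next to the ring carbonyl carbon, with C3 and C8 between them. In the other molecule, C5 bears the fluorine and the ester group, while C7 is a bare methylene end. C1-C5 and C9-C7 are the new bonds, C7-C5 drops to a single bond, and C8-C3 gains double-bond character. The step drawn here, read from left to right, is a Diels-Alder reaction of a 2-pyrone with an alkene.

What would you expect from the structures alone? The forecaster reasoned that this ring should be a sluggish diene inside a conjugated lactone. It reasoned that the ring oxygen and the carbonyl should lower its reactivity. The ester and the fluorine were thought to make the alkene a moderately electron-poor partner. The forecaster reasoned that the ring should give up its conjugation, so the energy released should stay smaller than for a simple diene. Two new sigma bonds in place of two pi bonds should still carry the step forward. The forecaster guessed one value for the barrier and one for the reaction energy.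

How high is the climb, then? The setting, unless another is named: electronic energy, ωB97M-V/def2-TZVP//B3LYP-D3(BJ)/def2-SVP, the gas phase, with a barrier measured from the separated molecules. The calculation finds a 19.8 kcal/mol barrier in electronic energy above the separated molecules at ωB97M-V/def2-TZVP//B3LYP-D3(BJ)/def2-SVP in the gas phase. The blind forecast of 24.0 kcal/mol for the barrier in electronic energy above the separated molecules at ωB97M-V/def2-TZVP//B3LYP-D3(BJ)/def2-SVP in the gas phase came out 4.2 kcal/mol too high.

Is that the only number you can call the barrier? Take the zero-point energy on board and you have a 20.9 kcal/mol barrier in electronic energy with zero-point energy above the separated molecules at ωB97M-V/def2-TZVP//B3LYP-D3(BJ)/def2-SVP in the gas phase. Enthalpy comes next, with a 20.3 kcal/mol barrier in enthalpy above the separated molecules at ωB97M-V/def2-TZVP//B3LYP-D3(BJ)/def2-SVP in the gas phase. Now free energy, where the saddle point stands at a 34.5 kcal/mol barrier in free energy (harmonic, 1 atm) above the separated molecules at ωB97M-V/def2-TZVP//B3LYP-D3(BJ)/def2-SVP in the gas phase. Treat the low modes differently and you arrive at a 35.0 kcal/mol barrier in free energy (low modes after Grimme, 1 atm) above the separated molecules at ωB97M-V/def2-TZVP//B3LYP-D3(BJ)/def2-SVP in the gas phase. The standard state of a free energy for a dissolved species is the reference concentration of a mole per litre, at which that free energy is quoted. On that footing you get a 32.6 kcal/mol barrier in free energy (harmonic, 1 M) above the separated molecules at ωB97M-V/def2-TZVP//B3LYP-D3(BJ)/def2-SVP in the gas phase. With both changes in place, the figure is a 33.1 kcal/mol barrier in free energy (low modes after Grimme, 1 M) above the separated molecules at ωB97M-V/def2-TZVP//B3LYP-D3(BJ)/def2-SVP in the gas phase.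

Now keep the geometries and change the level. The barrier in electronic energy above the separated molecules in the gas phase, always with the saddle point and the minima on both sides as optimised at B3LYP-D3(BJ)/def2-SVP, comes to 14.9 kcal/mol at B3LYP-D3(BJ)/def2-SVP, 24.9 kcal/mol at B3LYP/6-31G(d), 15.7 kcal/mol at M06-2X/6-31G(d), 20.8 kcal/mol at ωB97X-D/6-311+G(d,p) and 19.8 kcal/mol at ωB97M-V/def2-TZVP. Set each against the level of the geometry itself. From B3LYP-D3(BJ)/def2-SVP to B3LYP/6-31G(d)//B3LYP-D3(BJ)/def2-SVP the barrier, counted from the separated molecules, rises by 10.0 kcal/mol; both barriers are in electronic energy in the gas phase. In the second comparison, from B3LYP-D3(BJ)/def2-SVP to ωB97X-D/6-311+G(d,p)//B3LYP-D3(BJ)/def2-SVP the barrier, counted from the separated molecules, rises by 5.9 kcal/mol; both barriers are in electronic energy in the gas phase. In the third, from B3LYP-D3(BJ)/def2-SVP to M06-2X/6-31G(d)//B3LYP-D3(BJ)/def2-SVP the barrier, counted from the separated molecules, moves by 0.8 kcal/mol: the two values count as about the same; both barriers are in electronic energy in the gas phase.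

Where does the step lead? The path ends with a reaction energy of -23.7 kcal/mol in electronic energy between the minima at the two ends of the path at ωB97M-V/def2-TZVP//B3LYP-D3(BJ)/def2-SVP in the gas phase. The separated sides show a reaction energy of -29.6 kcal/mol in electronic energy between the separate, relaxed molecules of the two sides at ωB97M-V/def2-TZVP//B3LYP-D3(BJ)/def2-SVP in the gas phase. The blind forecast of -14.0 kcal/mol for the reaction energy in electronic energy between the separate, relaxed molecules of the two sides at ωB97M-V/def2-TZVP//B3LYP-D3(BJ)/def2-SVP in the gas phase came out 15.6 kcal/mol too high.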